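`COC(=O)CC[CH2:3][c:6]1[n:2][o:1][c:4](=O)[o:5]1`

Start with what the drawing shows on and beside the reacting atoms. The reactant holds a five-membered ring. Going round it one meets C6, N2, O1, C4 and O5. On C6 sits the methylene carbon C3, the head of a short chain that ends in a methyl ester group. N2 carries no substituent and is bonded to O1. C4 lies between O1 and O5 and carries a carbonyl oxygen of its own.

What has to be known next is what the step does to these atoms. The step as drawn is `COC(=O)CC[CH2:3][c:6]1[n:2][o:1][c:4](=O)[o:5]1>>COC(=O)CC[CH2:3][N:2]=[C:6]=[O:5].O=[C:4]=[O:1]`. As drawn, from left to right, this step is a loss of carbon dioxide from a dioxazolone to an isocyanate (the Lossen type).

Which bonds does that touch? C3-N2 forms, while C3-C6, N2-O1 and C4-O5 break. The chain carbon C3 therefore ends up on N2, and C4 departs with O1 as carbon dioxide. The drawing leaves the open questions standing: the sequence of these bonds, the height of the barrier, the place of the transition state and the shape of the path.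

From the structures alone, what would one expect? The forecaster reasoned that N2-O1 would be the weakest link of the ring, and that its stretching would start the process. It reasoned that C4-O5 would let go as C4 straightened toward carbon dioxide. The forecaster thought the chain would begin its shift from C6 to N2 only once the ring had largely opened. C4-O5 should therefore run ahead of C3-N2. The forecaster pictured a single saddle followed by a distinct phase of alkyl migration, and that would make a path of two stages. Ring cleavage that developed early and a migration that came late should place the transition state roughly midway. The forecaster concluded that the ester group would be too distant to help or hinder, and that the barrier would stay in the range typical of thermal loss of carbon dioxide from such rings.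

Each of these claims needs a number to stand on, and a number needs a definition. What follows is electronic energy at B3LYP-D3(BJ)/def2-SVP in the gas phase wherever nothing else is named, with each barrier counted from the minimum at the reactant end of the path. For the bonds, bond orders are Wiberg bond orders in the IAO basis.

Now follow the path from the reactant end. The things to watch are the two ring bonds N2-O1 and C4-O5, which must break, and the gap between C3 and N2, which must close to a bond. Where do they stand at a point close to the start of the stretch in which the bonds change? At 3% of the stretch of the path in which the bonds change the electronic energy at B3LYP-D3(BJ)/def2-SVP in the gas phase is 9.0 kcal/mol above the minimum at the reactant end of the path, with C3-N2 at 2.41 Å (bond order 0.01), C3-C6 at 1.51 Å (1.00), N2-O1 at 1.48 Å (0.93), C4-O5 at 1.58 Å (0.77).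

The next thing to know is the top of the climb: how high does the path go? The calculation finds a barrier of 40.2 kcal/mol in electronic energy above the minimum at the reactant end of the path at B3LYP-D3(BJ)/def2-SVP in the gas phase. Beside it stands a barrier of 43.8 kcal/mol in electronic energy above the minimum at the reactant end of the path at ωB97M-V/def2-TZVP//B3LYP-D3(BJ)/def2-SVP in the gas phase. The blind forecast of 33.0 kcal/mol for the barrier in electronic energy above the minimum at the reactant end of the path at B3LYP-D3(BJ)/def2-SVP in the gas phase came out 7.2 kcal/mol too low.

And where along the stretch does that summit sit? The transition state lies at 40% of the stretch of the path in which the bonds change. The blind forecast that the transition state would be central holds: judged by how far the bond changes have come, the transition state is central.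

A place on the path says nothing yet about which bonds carry the change. Do they move together or one after the other? Take the ring bonds. C4-O5 reaches half of its change at 18% of the stretch of the path in which the bonds change, and N2-O1 reaches half of its change at 32% of that stretch. The forecaster's guess that N2-O1 would start the process does not hold: along the path C4-O5 runs ahead of it. Then come the two bonds at C3. C3-C6 reaches half of its change at 59% of that stretch, and C3-N2 reaches half of its change at 65% of that stretch. Turning to the sequence, the blind forecast that C4-O5 would change before C3-N2 along the path holds: along the path C3-N2 lags behind C4-O5. Along the path N2-O1 changes before C3-N2, and along the path C3-C6 lags behind N2-O1. Bond by bond, at the transition state, C4-O5 is further along than C3-N2, and at the transition state, C3-C6 is less advanced than N2-O1. On the form of the whole profile, the blind forecast that the path would run in two stages does not hold: the path has a single stage.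

One more look at the molecule is due, this time at the distances from C3 to N2 and to C6. What do they show at a point beyond the transition state? At 74% of the stretch of the path in which the bonds change the electronic energy at B3LYP-D3(BJ)/def2-SVP in the gas phase is 12.9 kcal/mol above the minimum at the reactant end of the path, with C3-N2 at 1.84 Å (bond order 0.61), C3-C6 at 1.86 Å (0.28), N2-O1 at 2.45 Å (0.01), C4-O5 at 2.49 Å (0.02). At 74% of that stretch the path is not yet at its end: the energy there lies 57.6 kcal/mol above the minimum at the product end of the path. For the whole step the calculation gives a -44.7 kcal/mol reaction energy in electronic energy between the minima at the two ends of the path at B3LYP-D3(BJ)/def2-SVP in the gas phase.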